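`CC(C)/[CH:7]=[S+:4]/[O-:5].C/[CH:1]=[CH:6]/C>>CC(C)[C@@H:7]1[S:4][O:5][C@@H:6](C)[C@@H:1]1C`

`CC(C)/[CH:7]=[S+:4]/[O-:5].C/[CH:1]=[CH:6]/c1ccoc1>>CC(C)[C@H:7]1[S:4][O:5][C@H:6](c2ccoc2)[C@H:1]1C`

The two reactions drawn here belong to one class: read from left to right, each is a 1,3-dipolar cycloaddition of a sulfine (a thiocarbonyl oxide) to an alkene.

What stays the same in the methyl member and the 3-furyl member is the sulfine: an isopropyl group on C7, C7 double-bonded to S4, and S4 carrying O5, with a formal plus charge on sulfur and a formal minus charge on oxygen. The alkene partner has a constant end too: C1 bears a methyl group and a hydrogen and is double-bonded to C6, which also bears a hydrogen. Two new bonds form in each reaction, C7-C1 and O5-C6. C7-S4 drops to a single bond, C1-C6 drops to a single bond, and no bond breaks outright. The one change between the reactions stands on C6, an atom that takes on a new bond. In the methyl member C6 carries a methyl group. In the 3-furyl member it carries a furan ring, joined through the carbon next but one to the ring oxygen. Each product is a saturated five-membered ring of C7, S4, O5, C6 and C1, with the formal charges gone, the isopropyl group on C7, a methyl group on C1, and the varied group on C6.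

The geometries come from B3LYP-D3(BJ)/def2-SVP for both levels; at 1.0 kcal/mol or less a gap counts as too close to call; the two barriers have one kind of zero: the separated molecules; the numbers compared are electronic energies in the gas phase.

At B3LYP-D3(BJ)/def2-SVP the calculation gives 8.7 kcal/mol for the methyl member and 7.5 kcal/mol for the 3-furyl member, a gap of 1.2 kcal/mol with the 3-furyl member as the lower.

The methyl member comes to a barrier of 19.7 kcal/mol at ωB97M-V/def2-TZVP, the 3-furyl member to one of 19.0 kcal/mol; at 0.7 kcal/mol apart the two are too close to call.

The change from B3LYP-D3(BJ)/def2-SVP to ωB97M-V/def2-TZVP moves the methyl member's barrier by +11.0 kcal/mol and the 3-furyl member's by +11.5 kcal/mol; the gap, the 3-furyl member's barrier less the methyl member's, goes from -1.2 kcal/mol to -0.7 kcal/mol: a move of 0.5 kcal/mol.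

For the 436 pairs counted in this class, which 356 reactions make up, 11.6 kcal/mol is the median size of a barrier's move and 0.7 kcal/mol that of a gap's; eight of ten gaps move by 1.1 kcal/mol or less; 297 of the pairs have a gap that is called at B3LYP-D3(BJ)/def2-SVP: at ωB97M-V/def2-TZVP the order is kept in 249 of these, turned round in none and too close to call in 48; this pair is one of those counted.

When a further pair of the class is taken up, the gap at ωB97M-V/def2-TZVP is estimated as the gap at B3LYP-D3(BJ)/def2-SVP, plus or minus 1.1 kcal/mol in eight cases of ten; a barrier by itself moves by 11.6 kcal/mol in the median, at least twice as far as a gap (0.7 kcal/mol); how true either level is lies outside these numbers.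

This pair's own move of the gap, 0.5 kcal/mol, lies within the 1.1 kcal/mol of eight in ten; and the order that is called at B3LYP-D3(BJ)/def2-SVP cannot be called at ωB97M-V/def2-TZVP.

How often such an estimate holds was counted on some computed cases of the class; for further cases it may hold less often.

Where a member can go endo or exo, its endo transition state is the one taken; the exo paths are not compared here. Endo and exo go by the alkene's methyl group here, and not by the group that is varied.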